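Which groups sit on or next to the reacting atoms of this step? The step is drawn as `Br[C:9]([CH:4]=[CH2:1])=[CH2:6].C[C:2](C1CC1)=[S:7]>>C[C@:2]1(C2CC2)[CH2:1][CH:4]=[C:9](Br)[CH2:6][S:7]1`.

The step drawn here, read from left to right, is a hetero-Diels-Alder reaction of a diene with a thiocarbonyl compound.

What stands at the reacting ends of the diene? The diene `[CH2:1]=[CH:4][C:9](=[CH2:6])Br` has two methylene ends, C1 and C6. A bromine atom sits on C9, the inner carbon next to C6. The inner carbon next to C1 is C4, and it carries one hydrogen.

What stands at the thiocarbonyl group? The thiocarbonyl compound `C[C:2](=[S:7])C1CC1` is a thioketone. Its carbon C2 carries a methyl group and a cyclopropyl group, and its sulfur atom is S7.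

What stands on the product side? There is one molecule, `C[C@:2]1(C2CC2)[CH2:1][CH:4]=[C:9](Br)[CH2:6][S:7]1`, with a six-membered ring of five carbons and one sulfur: C2, C1, C4, C9, C6 and S7. In this product C2 is a stereocentre, drawn with a defined configuration.

Which bonds are new? Two bonds form: C1-C2 joins one methylene end of the diene to the thiocarbonyl carbon, and C6-S7 joins the other methylene end to sulfur.

Which double bonds are gone, and where is the new one? In the diene part, C1-C4 drops to a single bond and C9-C6 drops to a single bond, while C4-C9 rises to a double bond. In the thiocarbonyl part, C2-S7 drops to a single bond.

Geometries, harmonic frequencies and energies are all computed at B3LYP-D3(BJ)/def2-SVP in the gas phase; both reaction energies are differences between the separate, relaxed molecules of the two sides, product side less reactant side; throughout this class two molecules become one; for the free energies every species is an ideal gas at 1 atm and 298.15 K; the entropy term is minus the temperature times the change of entropy, product side less reactant side, a plus sign for entropy lost.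

In electronic energy the reaction energy is -34.1 kcal/mol, in free energy -15.5 kcal/mol: this step's correction comes to +18.6 kcal/mol.

By itself the entropy term is +15.4 kcal/mol: of two molecules' translation and rotation only one molecule's is left in the product; the remaining +3.2 kcal/mol of the correction comes from zero-point energy and thermal enthalpy.

For the 30,148 computed steps of whatever class in which two molecules become one, the largest with 28 non-hydrogen atoms, the correction has a median of +18.1 kcal/mol, and four in five lie between +16.0 kcal/mol and +19.8 kcal/mol; without a class to go by, the rule by the count of molecules gives the estimate: the electronic reaction energy plus 18.1 kcal/mol, with a margin of 2.1 kcal/mol. The margin is too narrow for some kinds of joining, though, whose correction is only about 15 kcal/mol.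

+17.9 kcal/mol is the median correction of 160 counted steps of this one class; four in five of them lie from +16.9 kcal/mol to +18.9 kcal/mol; this step lies inside that range.

On a further step of the class the estimate of the reaction energy in free energy is its electronic reaction energy plus 17.9 kcal/mol, with a margin of 1.0 kcal/mol, and at least four in five of the counted corrections lie that near the median; neither margin says how accurate a reaction energy is at this level: each measures the spread of the correction.

This step by the count of molecules: -16.0 kcal/mol, against -15.5 kcal/mol from the calculation, a gap of 0.5 kcal/mol, inside the count's margin of 2.1 kcal/mol.

With the class known, -34.1 kcal/mol plus 17.9 kcal/mol comes to -16.2 kcal/mol, which leaves 0.7 kcal/mol to the computed -15.5 kcal/mol, inside the class's margin of 1.0 kcal/mol; on this step the rule by the count of molecules is the closer of the two.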